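Which groups sit on the reacting atoms? The drawing answers it: `[CH:6]#[N+:8][NH-:3].CN(C)[CH:4]=[CH2:2]>>CN(C)[C@@H:4]1[NH:3][N:8]=[CH:6][CH2:2]1`. As drawn, from left to right, this step is a 1,3-dipolar cycloaddition of a nitrile imine to an alkene.

The nitrile imine `[CH:6]#[N+:8][NH-:3]` is a chain of three heavy atoms. C6 carries one hydrogen, N8 carries the formal positive charge and no hydrogen, and N3 carries one hydrogen and the formal negative charge. The alkene `[CH2:2]=[CH:4]N(C)C` has a dimethylamino group and one hydrogen on C4, and C2 is a methylene end.

What stands on the right? The product `CN(C)[C@H:4]1[CH2:2][CH:6]=[N:8][NH:3]1` is a neutral ring of five atoms: C4, N3, N8, C6 and C2.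

Which bonds are new, and which are gone? C6-C2 and N3-C4 are new bonds. No pair of atoms loses its bond. C2-C4 drops to a single bond, and C6-N8 is triple on the left and double on the right.

What surrounds C4 in the product? It is a stereocentre, bearing the dimethylamino group, one hydrogen, N3 and C2.

By reaction energy is meant the difference between the separate, relaxed molecules of the two sides; the energies are electronic, in the gas phase; the two levels differ in how the energy is computed, not in the structures: the geometries are those of B3LYP-D3(BJ)/def2-SVP. This step's reaction energy reads -53.4 kcal/mol at B3LYP/def2-SVP and -59.6 kcal/mol at B3LYP-D3(BJ)/def2-SVP; the shift is -6.2 kcal/mol. In this class, with 323 steps counted, the shift has a median of -7.1 kcal/mol, eight of ten from -9.2 kcal/mol to -5.6 kcal/mol; this step is among those counted and lies inside that span. Given a further step of the class, take 7.1 kcal/mol off the value at B3LYP/def2-SVP, and the result estimates that step's reaction energy at B3LYP-D3(BJ)/def2-SVP, usually to within 2.1 kcal/mol, as far as that span reaches from the median; that margin is on the change of level alone. On this step: -53.4 kcal/mol less 7.1 kcal/mol gives -60.5 kcal/mol; at B3LYP-D3(BJ)/def2-SVP the calculation gives -59.6 kcal/mol, 0.9 kcal/mol away, inside the margin.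

How often such an estimate holds was counted on some computed cases of the class; for further cases it may hold less often.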